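Exam question: for the step `COc1ccc([N@@H+:6](C)[BH3-:9])cc1.O=[C:5]=[O:2]>>COc1ccc([N:6](C)[BH2:9])cc1.O=[CH:5][OH:2]`, how high is the barrier, how long are the two bonds at H9 at the transition state, and where on the path does that transition state lie?

On seeing the structures, the forecaster reasoned that carbon dioxide would be a poor acceptor of hydride until it bends. It reasoned that bending would cost energy and that the passage of hydride to carbon would be the demanding part. It pictured H9 passing from B9 to C5 and H6 passing from N6 to O2 in one cyclic arrangement. The forecaster thought the aryl ring on N6 would make H6 easier to hand over and would leave H9 somewhat less hydridic. The para methoxy group should partly compensate for that. The methyl group on N6 should add a little donor strength. The forecaster reasoned that two molecules joining in one ordered arrangement would pay an entropic penalty on top of the electronic barrier. The B9-H9 bond should be stretched beyond its normal length and still unbroken at the transition state. The forming H9-C5 bond should be a bit longer than that. The forecaster concluded that the transition state would sit in the middle of the path.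

As drawn, from left to right, this step is a transfer of two hydrogens from an amine borane to carbon dioxide.

Partner A is `[BH3-:9][N@H+:6](C)c1ccc(OC)cc1`, which bears H6, N6, H9 and B9, and partner B is `O=[C:5]=[O:2]`, which bears O2 and C5. In partner A, N6 carries H6, a methyl group, B9 and a benzene ring with a methoxy group para to the nitrogen, and B9 carries H9 and two further hydrogens. As drawn, H6-O2 and H9-C5 form, and H6-N6 and B9-H9 break. The products as drawn are `BN(C)c1ccc(OC)cc1` and formic acid, `O=[CH:5][OH:2]`. C5-O2 drops to a single bond in that acid. The path runs in one stage.

The geometry comes next, beginning at boron. For the bond that H9 leaves, the calculation finds a B9-H9 distance of 1.23 Å at the reactant end of the path and a B9-H9 distance of 1.54 Å at the transition state. The forecast of 1.38 Å for B9-H9 came out 0.16 Å too short. At C5, the bond to the same hydrogen stands at an H9-C5 distance of 1.12 Å at the product end of the path, against an H9-C5 distance of 1.24 Å at the transition state. The forecast of 1.42 Å for H9-C5 came out 0.18 Å too long. Around H6, the computed distances are an H6-N6 distance of 1.02 Å at the reactant end of the path, an H6-N6 distance of 1.24 Å at the transition state and an H6-O2 distance of 1.25 Å.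

How far has each bond come at the transition state? By bond order is meant the Wiberg bond order in the IAO basis, by charge the IAO charge, at B3LYP-D3(BJ)/def2-SVP. Around H9 the optimised structure has a bond order of 0.32 for B9-H9 at the transition state and a bond order of 0.60 for H9-C5. Around H6 it has a bond order of 0.46 for H6-N6 and a bond order of 0.40 for H6-O2. Beside these stand a bond order of 1.37 for C5-O2 and a bond order of 0.95 for B9-N6. B9-H9 has covered 67% of the way to its product bond order, and H9-C5 has covered 67% of the way to its product bond order. H6-N6 has covered 47% of the way to its product bond order, and H6-O2 has covered 47% of the way to its product bond order. The four forming and breaking bonds have made 57% of their change in bond order on average. The blind forecast that the transition state would be central holds: the transition state is central.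

Where does the charge go? Partner A has given up 0.39 e of charge at the transition state, and partner B has taken up 0.39 e of charge at the transition state. Atom by atom, C5 carries 0.70 e on C5 at the reactant end of the path and 0.50 e on C5 at the transition state. Boron B9 carries -0.35 e on B9 at the reactant end of the path and -0.08 e on B9 at the transition state.

What remains is the energy of the step. Energies are given in free energy (harmonic, 1 atm) at ωB97M-V/def2-TZVP//B3LYP-D3(BJ)/def2-SVP in the gas phase and a barrier is counted from the separated molecules, unless something else is named. Between the frontier orbitals of the two partners, the gap from the HOMO of partner B to the LUMO of partner A at B3LYP-D3(BJ)/def2-SVP, 9.4 eV, is larger than the gap from the HOMO of partner A to the LUMO of partner B at B3LYP-D3(BJ)/def2-SVP, 7.2 eV. How much does it cost to bring the partners into their transition-state shapes, and what comes back between them? The 44.7 kcal/mol of electronic energy to distort partner A, the 41.1 kcal/mol of electronic energy to distort partner B and the electronic interaction energy of -70.7 kcal/mol between them add up to the barrier of 15.1 kcal/mol in electronic energy above the separated molecules at B3LYP-D3(BJ)/def2-SVP in the gas phase. Going from the gas phase to the SMD (solvation model based on density) continuum model of toluene at B3LYP-D3(BJ)/def2-SVP, in electronic energy, raises the barrier, counted from the separated molecules, by 1.8 kcal/mol. Going from the gas phase to the SMD (solvation model based on density) continuum model of acetonitrile at B3LYP-D3(BJ)/def2-SVP, in electronic energy, raises the barrier, counted from the separated molecules, by 4.6 kcal/mol.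

Over the whole step, the calculation arrives at a -1.5 kcal/mol reaction energy between the separate, relaxed molecules of the two sides, in free energy (harmonic, 1 atm) at ωB97M-V/def2-TZVP//B3LYP-D3(BJ)/def2-SVP in the gas phase. How high, then, is the barrier? One set of structures, the saddle point and the minima on both sides as optimised at B3LYP-D3(BJ)/def2-SVP, gives a barrier in free energy (harmonic, 1 atm) above the separated molecules in the gas phase of 23.2 kcal/mol at B3LYP-D3(BJ)/def2-SVP, 25.8 kcal/mol at B3LYP-D3(BJ)/6-31G(d), 28.1 kcal/mol at M06-2X/6-311+G(d,p), 28.6 kcal/mol at M06-2X/6-31G(d) and 30.8 kcal/mol at ωB97M-V/def2-TZVP. The blind forecast of 32.0 kcal/mol for the barrier in free energy (harmonic, 1 atm) above the separated molecules at ωB97M-V/def2-TZVP//B3LYP-D3(BJ)/def2-SVP in the gas phase came out 1.2 kcal/mol too high, which counts as a hit.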